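A: Take the two bridgehead atoms in `CC(=O)[C:10]1=[CH:2][C@@H:11]2[C:5](Cl)=[CH:7][C@H:6]1[C:1](=O)[O:9]2>>O=[C:1]=[O:9].CC(=O)[c:10]1[cH:6][cH:7][c:5](Cl)[cH:11][cH:2]1`. C6 carries one hydrogen and the carbonyl carbon C1, and its neighbour C10 bears the acetyl group. C11 carries one hydrogen and the ring oxygen O9, and its neighbour C5 bears the chlorine.

B: What links the bridgeheads?

A: Three bridges. C10 and C2 share a double bond, with C2 bonded to C11. C5 and C7 share a double bond, with C7 bonded to C6. The third bridge is the ester unit, C1 and O9.

B: Which bonds have to go?

A: C6-C1 breaks and C11-O9 breaks. O9-C1 then rises to a double bond, and C1 leaves with its two oxygens as carbon dioxide. The six carbons C10, C2, C11, C5, C7 and C6 remain as a benzene ring. Both substituents stay on their carbons, and in that ring the acetyl group and the chlorine stand para to each other.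

B: The step drawn here, read from left to right, is a retro-Diels-Alder loss of carbon dioxide from the bicyclic adduct of a 2-pyrone and an alkyne. What I want to know is this: how high is the barrier at each level, and what reaction energy comes with it?

A: The saddle point and the minima on both sides were optimised at B3LYP-D3(BJ)/def2-SVP in the gas phase. Every other level here is a single point on those geometries. Read every energy as electronic energy at B3LYP-D3(BJ)/def2-SVP in the gas phase unless the sentence names something else, and every barrier as measured from the reactant at its lowest located minimum.

B: Start with the level of the geometries, then. What is the height of the saddle point?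

A: The calculation gives a 16.4 kcal/mol barrier in electronic energy above the reactant at its lowest located minimum at B3LYP-D3(BJ)/def2-SVP in the gas phase. For the step from reactant to products, it finds a -49.0 kcal/mol reaction energy in electronic energy between the separate, relaxed molecules of the two sides at B3LYP-D3(BJ)/def2-SVP in the gas phase.

B: Now the same functional with another basis set. What does B3LYP-D3(BJ)/def2-TZVP make of the saddle point?

A: The single points yield a 15.0 kcal/mol barrier in electronic energy above the reactant at its lowest located minimum at B3LYP-D3(BJ)/def2-TZVP//B3LYP-D3(BJ)/def2-SVP in the gas phase. Going from B3LYP-D3(BJ)/def2-SVP to B3LYP-D3(BJ)/def2-TZVP//B3LYP-D3(BJ)/def2-SVP, in electronic energy in the gas phase, lowers the barrier, counted from the reactant at its lowest located minimum, by 1.4 kcal/mol. The two sides of the reaction stand at a -53.9 kcal/mol reaction energy in electronic energy between the separate, relaxed molecules of the two sides at B3LYP-D3(BJ)/def2-TZVP//B3LYP-D3(BJ)/def2-SVP in the gas phase.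

B: Back to the first basis set, with another functional: PBE0-D3(BJ)/def2-SVP?

A: Here the saddle point stands at a 20.1 kcal/mol barrier in electronic energy above the reactant at its lowest located minimum at PBE0-D3(BJ)/def2-SVP//B3LYP-D3(BJ)/def2-SVP in the gas phase. Going from B3LYP-D3(BJ)/def2-SVP to PBE0-D3(BJ)/def2-SVP//B3LYP-D3(BJ)/def2-SVP, in electronic energy in the gas phase, raises the barrier, counted from the reactant at its lowest located minimum, by 3.7 kcal/mol. The products come in at a -41.9 kcal/mol reaction energy in electronic energy between the separate, relaxed molecules of the two sides at PBE0-D3(BJ)/def2-SVP//B3LYP-D3(BJ)/def2-SVP in the gas phase.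

B: One more functional remains, on two basis sets. Take ωB97X-D/def2-SVP first.

A: In the calculation the step carries a 21.5 kcal/mol barrier in electronic energy above the reactant at its lowest located minimum at ωB97X-D/def2-SVP//B3LYP-D3(BJ)/def2-SVP in the gas phase. Going from B3LYP-D3(BJ)/def2-SVP to ωB97X-D/def2-SVP//B3LYP-D3(BJ)/def2-SVP, in electronic energy in the gas phase, raises the barrier, counted from the reactant at its lowest located minimum, by 5.1 kcal/mol. The reaction itself comes to a -45.7 kcal/mol reaction energy in electronic energy between the separate, relaxed molecules of the two sides at ωB97X-D/def2-SVP//B3LYP-D3(BJ)/def2-SVP in the gas phase.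

B: And with ωB97X-D/6-311+G(d,p)?

A: The single points return a -49.0 kcal/mol reaction energy in electronic energy between the separate, relaxed molecules of the two sides at ωB97X-D/6-311+G(d,p)//B3LYP-D3(BJ)/def2-SVP in the gas phase. For the saddle point they return a 19.7 kcal/mol barrier in electronic energy above the reactant at its lowest located minimum at ωB97X-D/6-311+G(d,p)//B3LYP-D3(BJ)/def2-SVP in the gas phase. Going from B3LYP-D3(BJ)/def2-SVP to ωB97X-D/6-311+G(d,p)//B3LYP-D3(BJ)/def2-SVP, in electronic energy in the gas phase, raises the barrier, counted from the reactant at its lowest located minimum, by 3.3 kcal/mol.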